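Groups at the reacting atoms, read from `C[Si](C)(C)O[C:1]1=[CH:8][CH2:5][CH:6]=[C:2](C)[CH2:11]1>>C[Si](C)(C)O[c:1]1[cH:8][cH:5][cH:6][c:2](C)[cH:11]1.[H][H]`: C1 carries the trimethylsilyloxy group, bonded to the ring through its oxygen, and C2 carries a methyl group. As drawn, from left to right, this step is a loss of dihydrogen from a cyclohexa-1,4-diene to an arene. The reactant's ring has six carbons. Its two ring double bonds are C1-C8 and C6-C2. Its two methylene carbons are C5 and C11, and they stand opposite each other across the ring. C11 lies between C1 and C2, so both groups sit right next to that methylene. C5 has C8 and C6 as neighbours, and each of those bears one hydrogen and no group. Each methylene carbon holds two hydrogens, and one on each is named here after its carbon: H5 on C5, H11 on C11. Two bonds break, C5-H5 and C11-H11, and one forms, H5-H11, which leaves as dihydrogen. The bonds C5-C6, C5-C8, C2-C11 and C11-C1, single as drawn in the reactant, gain double-bond character. C6-C2 and C1-C8, double as drawn, end as bonds of the arene ring. The oxygen-silicon link and the methyl group stay as they are throughout. New in the other product is the benzene ring: C5 and C11 each now bear one hydrogen, and the two groups stand meta to each other on C1 and C2, with C11 between them. Both barriers are electronic energies in the gas phase, counted from the reactant at its lowest located minimum, on geometries from B3LYP-D3(BJ)/def2-SVP. This step's barrier reads 51.2 kcal/mol at B3LYP/def2-SVP and 48.7 kcal/mol at B3LYP-D3(BJ)/def2-SVP, a move by -2.5 kcal/mol. Of its class 73 steps are computed alike: for them that move has a median of -2.3 kcal/mol, and eight of ten lie between -2.5 kcal/mol and -1.8 kcal/mol: this step lies at the lower edge of that span. In eight of ten or more of these steps the class's median, added to the barrier at B3LYP/def2-SVP, gave the barrier at B3LYP-D3(BJ)/def2-SVP to within 0.5 kcal/mol: on a next step of the class computed alike allow for that much. On this step itself 51.2 kcal/mol with the median added gives 48.9 kcal/mol, 0.2 kcal/mol from the 48.7 kcal/mol at B3LYP-D3(BJ)/def2-SVP: within that allowance; without the median added the miss is 2.5 kcal/mol; this step is itself among the 73 steps counted.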